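The problem as set: `C[N:8]=[CH2:2].N[C:9](=O)[OH:1]>>C[N:8]([OH:1])[CH2:2][C:9](N)=O`. How high is the barrier of this step, and where along the path does its transition state lie? Energies are given in electronic energy at ωB97M-V/def2-TZVP//B3LYP-D3(BJ)/def2-SVP in the gas phase, unless something else is named, and a barrier is counted from the separated molecules.

I start with names. Partner A is `N[C:9](=O)[OH:1]`, which bears O1 and C9, and partner B is `[CH2:2]=[N:8]C`, which bears C2 and N8. Now I read the drawing. C2-C9 forms. N8-O1 forms. C9-O1 breaks. No hydrogen changes its place. The reacting atoms close a ring of four atoms at the transition state. I commit to that picture and go on.

What would one say from the structures alone? The forecaster reasoned that a ring of this size is cramped and electronically disfavoured for an exchange in one act. It reasoned that a strong carbon-oxygen bond is given up for a weak nitrogen-oxygen bond, and it thought the amino group on C9 makes that carbon a poor electrophile. The forecaster concluded that the barrier should be very high. For the geometry, the forecaster expected both new bonds to be substantially but incompletely made. It reasoned that C2-C9 should be the longer of the two, since both carbons are trigonal and would have to rehybridise.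

Now the height itself. I find a barrier in electronic energy above the separated molecules at ωB97M-V/def2-TZVP//B3LYP-D3(BJ)/def2-SVP in the gas phase that comes to 91.2 kcal/mol. The blind forecast of 62.0 kcal/mol for the barrier in electronic energy above the separated molecules at ωB97M-V/def2-TZVP//B3LYP-D3(BJ)/def2-SVP in the gas phase came out 29.2 kcal/mol too low.

Where does the cost sit? I split the barrier into its parts: the 57.0 kcal/mol of electronic energy to distort partner A, the 17.0 kcal/mol of electronic energy to distort partner B and the electronic interaction energy of 10.4 kcal/mol between them add up to the barrier of 84.4 kcal/mol in electronic energy above the separated molecules at B3LYP-D3(BJ)/def2-SVP in the gas phase.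

Next, the geometry. The optimised saddle point has lengths of 1.82 Å for C2-C9 and 1.95 Å for N8-O1 and 1.73 Å for C9-O1 at the transition state. The guess that C2-C9 would be the longer of the new bonds did not hold. For the carbon-carbon contact, the forecast of 1.98 Å for C2-C9 came out 0.16 Å too long. The forecast of 1.90 Å for N8-O1 came out 0.05 Å too short, which counts as a hit.

Last question: how far along are the bonds? A word on the measure: bond orders are Wiberg bond orders in the IAO basis, at B3LYP-D3(BJ)/def2-SVP. By that measure, on average the three forming and breaking bonds stand at 51% of their change in bond order at the transition state. On the position, this is a central transition state.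

Answer: a barrier of 91.2 kcal/mol in electronic energy above the separated molecules at ωB97M-V/def2-TZVP//B3LYP-D3(BJ)/def2-SVP in the gas phase; a central transition state.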